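Six atoms make up the ring in which the bonds change, and they can be read off the step as drawn: `N#C[c:1]1[cH:3][cH:5]o[cH:4]1.c1coc([CH:7]=[S:6])n1>>N#C[C:1]1=[CH:3][C@@H:5]2O[C@H:4]1[C@H:7](c1ncco1)[S:6]2`. As drawn, from left to right, this step is a hetero-Diels-Alder reaction of a diene with a thiocarbonyl compound. In `N#C[c:1]1[cH:3][cH:5]o[cH:4]1` the cyano group stands on C1, and C4 and C5 are the two ring carbons joined to oxygen. In `[S:6]=[CH:7]c1ncco1` C7 carries the oxazole ring and is double-bonded to S6. Two bonds form: C4-C7 and C5-S6. C7-S6 drops to a single bond, C4-C1 and C3-C5 drop to single bonds, and C1-C3 rises to a double bond. The product `N#C[C:1]1=[CH:3][C@@H:5]2O[C@H:4]1[C@H:7](c1ncco1)[S:6]2` keeps the cyano group on C1 and the oxazole ring on C7, with oxygen still joined to both C4 and C5. The calculation has an endo saddle point here.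

As a synthetic chemist I want one number for a barrier, yet one saddle point can be quoted as several. How high does this one stand? Where does the count start? What becomes of the number when the method or the medium changes?

For the energies, here the level is ωB97M-V/def2-TZVP//B3LYP-D3(BJ)/def2-SVP in the gas phase, energies are told in electronic energy and a barrier is measured from the separated molecules, save where something else is named. On that footing the step has a barrier that comes to 7.6 kcal/mol above the separated molecules, in electronic energy at ωB97M-V/def2-TZVP//B3LYP-D3(BJ)/def2-SVP in the gas phase.

Where else can the count start? The calculation also arrives at a barrier that comes to 14.2 kcal/mol above the complex of the two partners, in electronic energy at ωB97M-V/def2-TZVP//B3LYP-D3(BJ)/def2-SVP in the gas phase. And how far apart do the two starting points lie with the method that built the geometries? Counted from the complex of the two partners the barrier in electronic energy at B3LYP-D3(BJ)/def2-SVP in the gas phase is 9.0 kcal/mol higher than counted from the separated molecules. The depth of the complex is no sharp number here: in a double-zeta basis close partners borrow each other's basis functions, and that lowers both the complex and the transition state by a few kcal/mol against the separated molecules.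

Now keep the structures fixed and change only the method. The barrier in electronic energy above the separated molecules in the gas phase, always with the saddle point and the minima on both sides as optimised at B3LYP-D3(BJ)/def2-SVP, comes to 5.6 kcal/mol at B3LYP-D3(BJ)/def2-SVP, 5.6 kcal/mol at M06-2X/6-31G(d), 8.3 kcal/mol at M06-2X/def2-TZVP, 7.8 kcal/mol at ωB97X-D/def2-SVP and 7.6 kcal/mol at ωB97M-V/def2-TZVP. Each can be set against the method that built the geometries. Set against B3LYP-D3(BJ)/def2-SVP, M06-2X/6-31G(d)//B3LYP-D3(BJ)/def2-SVP moves the barrier, counted from the separated molecules, by 0.0 kcal/mol: the two values count as about the same; both barriers are in electronic energy in the gas phase. Next, set against B3LYP-D3(BJ)/def2-SVP, M06-2X/def2-TZVP//B3LYP-D3(BJ)/def2-SVP raises the barrier, counted from the separated molecules, by 2.7 kcal/mol; both barriers are in electronic energy in the gas phase. And for the remaining double-zeta calculation, set against B3LYP-D3(BJ)/def2-SVP, ωB97X-D/def2-SVP//B3LYP-D3(BJ)/def2-SVP raises the barrier, counted from the separated molecules, by 2.2 kcal/mol; both barriers are in electronic energy in the gas phase.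

The solvent comes in last, as a continuum around the same structures. Going from the gas phase to a conductor-like polarizable continuum model of acetonitrile at B3LYP-D3(BJ)/def2-SVP, in electronic energy, moves the barrier, counted from the separated molecules, by 0.3 kcal/mol: the two values count as about the same. Then, going from the gas phase to the SMD (solvation model based on density) continuum model of acetonitrile at B3LYP-D3(BJ)/def2-SVP, in electronic energy, moves the barrier, counted from the separated molecules, by 0.5 kcal/mol: the two values count as about the same. Next, going from the gas phase to a conductor-like polarizable continuum model of toluene at B3LYP-D3(BJ)/def2-SVP, in electronic energy, moves the barrier, counted from the separated molecules, by 0.2 kcal/mol: the two values count as about the same. And finally, going from the gas phase to the SMD (solvation model based on density) continuum model of toluene at B3LYP-D3(BJ)/def2-SVP, in electronic energy, moves the barrier, counted from the separated molecules, by 0.2 kcal/mol: the two values count as about the same.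

Where does the step lead? The path shows a -0.5 kcal/mol reaction energy between the minima at the two ends of the path, in electronic energy at B3LYP-D3(BJ)/def2-SVP in the gas phase. It also shows a -8.1 kcal/mol reaction energy between the minima at the two ends of the path, in electronic energy at ωB97M-V/def2-TZVP//B3LYP-D3(BJ)/def2-SVP in the gas phase.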